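`CCOC(=O)[CH2:4]/[CH:7]=[CH:6]\[CH:3]=[CH2:9]`

Start at the ester end. An ethyl ester group sits on C4, and C4 carries two hydrogens, H4 among them. The other neighbour of C4 is C7, one end of the cis double bond C7-C6. Next along the chain comes C6-C3, a single bond, and then the terminal double bond C3-C9, with C9 a plain methylene end that bears no substituent.

Drawn out with its labels, the step is `CCOC(=O)[CH2:4]/[CH:7]=[CH:6]\[CH:3]=[CH2:9]>>CCOC(=O)/[CH:4]=[CH:7]\[CH:6]=[CH:3]/[CH3:9]`.

Put the two sides next to each other and count. On the left, C4 has two hydrogens and C9 has two. On the right, C4 has one and C9 has three, so C9 has become a methyl group. H4 is the atom that has changed places. The double bonds have changed places too: the left side has them at C7-C6 and C3-C9, the right side at C4-C7 and C6-C3. The chain holds two double bonds on each side, the carbon skeleton stays as it was, and the ethyl ester group is untouched.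

What has changed for someone reading the drawing? On the left, C4 stands between the ester carbonyl and the two double bonds, and it cuts the carbonyl off from them. On the right, C4 is part of a double bond attached directly to the carbonyl carbon, so the carbonyl and both double bonds form one unbroken conjugated run that ends in the methyl group. Both chain double bonds of the product are drawn cis.

H4 has to get from C4 to C9, the two ends of a five-carbon stretch. No second molecule appears on either side of the reaction. At the transition state the ester carbonyl group lies s-cis to the forming C4-C7 double bond.

Each number in a solvent rests on single points at the gas-phase geometries, in electronic energy at B3LYP-D3(BJ)/def2-SVP, and is set against the gas phase; the barrier is counted from the minimum at the reactant end of the path; up to 0.5 kcal/mol counts as about the same.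

In the calculation the shift of H4 from C4 to C9 has a barrier of 30.8 kcal/mol in the gas phase.

In the conductor-like model acetonitrile lowers the barrier by 0.4 kcal/mol and toluene lowers it by 0.2 kcal/mol: both count as about the same as in the gas phase.

In SMD acetonitrile lowers the barrier by 0.3 kcal/mol and toluene lowers it by 0.2 kcal/mol: both count as about the same as in the gas phase.

For each solvent the two continuum models, the conductor-like one and SMD, give barriers within 0.5 kcal/mol of each other.

The charges are IAO charges.

C4 is the carbon beside the ester group, C7, C6 and C3 are the inner carbons of the chain, C9 is the methylene end and H4 is the hydrogen that shifts; at these atoms H4-C9 forms, H4-C4 breaks, C4-C7 rises to a double bond, C6-C3 rises to a double bond, C7-C6 drops to a single bond and C3-C9 drops to a single bond.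

At the transition state the named atoms bear about as much charge, signs aside, as at the reactant end of the path.

Of every 100 steps computed alike whose named atoms bear about as much charge, signs aside, at the transition state, acetonitrile in the conductor-like model lowers the barrier in 47, leaves it about the same in 35 and raises it in 18: this step is one of the 35 with about the same barrier; in SMD acetonitrile leaves this step's barrier about the same.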